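Read from the drawing, the step `[H]/[O+:6]=[C-:8]/[C:3](=C)[C:4](=O)O>>C=[C:3]=[C:8]([OH:6])[C:4](=O)O` has a carboxylic acid group on C3, with C4 as its carbon, and a terminal methylene group joined to C3 by a double bond. In this step, as in every member of its class, a carbon-carbon bond forms, a carbon-carbon bond breaks, a carbon-carbon single bond becomes a double bond and a carbon-oxygen double bond becomes a single bond; the members are steps that start from one molecule, all from a public data set and recomputed here. For the class it counts which bonds change and which of them share an atom, nothing else in the molecule; no member has more than 10 non-hydrogen atoms. The reactant is a neutral molecule that carries two formal charges: the negative one stands on C8 and the positive one on O6. O6 is double-bonded to C8 and bears a hydrogen. C8 has two neighbours, O6 and C3, and bears no hydrogen. C3 has three neighbours: C8, C4 and the methylene carbon. C4 carries one doubly bonded oxygen and one hydroxyl oxygen, and its link to the rest of the molecule is the single bond to C3. C4-C3 breaks and C4-C8 forms. C8-O6 drops to a single bond, and C8-C3 rises to a double bond. At the saddle point C3, C4 and C8 form a three-membered ring, and O6 lies outside it. In the product, free of formal charges, C3 stands between two double bonds, one to the methylene carbon and one to C8, while C8 now bears the hydroxyl group of O6 and the acid group through C4. In this class one molecule passes through the saddle point; its barriers here are measured from the minimum at the reactant end of the path, at B3LYP-D3(BJ)/def2-SVP, gas phase, on that level's own geometries and harmonic frequencies. Vibrations keep half a quantum each even at absolute zero: the zero-point energy; its change on the way to the saddle point goes into the barrier. This step's barrier is 31.4 kcal/mol in electronic energy and 29.4 kcal/mol with zero-point energy: a correction of -2.0 kcal/mol. Four in five of 46 counted steps of the class show a correction from -1.9 kcal/mol to -0.7 kcal/mol, median -1.1 kcal/mol; this step's correction lies under that range. With 1.1 kcal/mol taken off, the electronic barrier met the barrier with zero-point energy within 0.8 kcal/mol in at least four of five counted steps; the same serves for a further step of the class. Here: 31.4 kcal/mol less 1.1 kcal/mol leaves 30.3 kcal/mol, against 29.4 kcal/mol computed: 0.9 kcal/mol apart, outside the margin.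

How often such an estimate holds was counted on some computed cases of the class; for further cases it may hold less often.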